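`C[C@@H:8]1[N:9]=[N:6][CH2:1][CH:3]=[C:5]1Br`

Two bonds have to break, C8-N9 and C1-N6, in `C[C@@H:8]1[N:9]=[N:6][CH2:1][CH:3]=[C:5]1Br>>C/[CH:8]=[C:5](/Br)[CH:3]=[CH2:1].[N:9]#[N:6]`. As drawn, from left to right, this step is a retro-Diels-Alder loss of dinitrogen from a 3,6-dihydropyridazine to a diene. The reactant, `C[C@@H:8]1[N:9]=[N:6][CH2:1][CH:3]=[C:5]1Br`, is a six-membered ring of four carbons and two nitrogens, closed through C8, N9, N6, C1, C3 and C5 in that order. N9 and N6 are joined by a double bond, and C3 and C5 by the ring's other double bond. The ring has two substituents, on the neighbouring carbons C5 and C8: C5 bears bromine and no hydrogen, and C8 is a stereocentre bearing a methyl group and one hydrogen. C1 is a methylene carbon, and C3 carries one hydrogen. Each nitrogen has one carbon neighbour, N9 on C8 and N6 on C1, and the two bonds that break are these two links between the nitrogen pair and the carbon skeleton. At their carbon ends they differ as drawn: one end is the substituted C8, the other the methylene C1. In the products the ring is gone. N6-N9 rises to a triple bond in dinitrogen, `N#N`. The four carbons remain as the open chain of the diene `[CH2:1]=[CH:3]/[C:5](Br)=[CH:8]\C`: C8-C5 rises to a double bond, C3-C1 rises to a double bond, and C5-C3 drops to a single bond. C1 is now a terminal methylene end. As drawn, the methyl group and the bromine lie on opposite sides of C8-C5, and the stereocentre at C8 is gone. Geometries from B3LYP-D3(BJ)/def2-SVP; on them electronic energies in the gas phase, barriers from the reactant at its lowest located minimum. 13.1 kcal/mol at B3LYP-D3(BJ)/def2-SVP, 16.4 kcal/mol at ωB97M-V/def2-TZVP: this step's barrier moves by +3.3 kcal/mol between the two. Of its class 326 steps are computed alike: for them that move has a median of +3.3 kcal/mol, and eight of ten lie between +2.5 kcal/mol and +4.4 kcal/mol: this step lies inside that span. A next step of this class computed alike: its barrier at B3LYP-D3(BJ)/def2-SVP plus the class's median, give or take 1.1 kcal/mol, is what to expect at ωB97M-V/def2-TZVP: it held in eight of ten or more of these steps. On this step itself 13.1 kcal/mol with the median added gives 16.4 kcal/mol, 0.0 kcal/mol from the 16.4 kcal/mol at ωB97M-V/def2-TZVP: within that allowance.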